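The drawing shows the substrate and the anisyl azide on the left and a single triazole on the right: `[C@@H]1(n2cnc3c2ncnc3N)O[C@H](/C=C/[C:2]#[CH:5])[C@@H](O)[C@H]1O.c1c(OC)ccc(c1)[N:6]=[N+:1]=[N-:7]>>n1c2n([C@@H]3O[C@H](/C=C/[c:2]4[cH:5][n:6](-c5ccc(OC)cc5)[n:1][n:7]4)[C@@H](O)[C@H]3O)cnc2c(N)nc1`. The reaction is a cycloaddition of an azide to a terminal alkyne that gives the 1,4-triazole. In the substrate, C2 and C5 are the two alkyne carbons. C5 carries the terminal hydrogen, and C2 carries the alkene chain that joins it to the nucleoside part. In the anisyl azide, N6 is bonded to the aryl ring, N1 is the middle nitrogen and N7 is the terminal one. The product holds a five-membered triazole ring. C5-N6 is a new bond, and C2-N7 is the other new bond.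

The forecaster saw the drawings, the changing bonds, the method and the questions, but no number. The forecaster reasoned that the azide and the alkyne would both have to bend, and it thought that this bending would be the main cost of the barrier. The forecaster judged that the methoxy group on the aryl ring would do little for the azide. It expected the alkene on C2 to lower the barrier slightly. It also reasoned that contacts between the aryl azide and the nucleoside might be only partly kept at the transition state, which would add to the barrier. The forecaster pictured an early transition state with both forming bonds long. It reasoned that C5-N6 should run ahead of C2-N7, because it judged C5 to be open and expected the vinyl group on C2 to carry developing density. The forecaster thought that the terminal azide nitrogen would tend to form the longer contact.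

The neural network potential OrbMol v2 gave the energies and geometries. The potential aims to copy ωB97M-V with def2-TZVPD. Geometries and energies both carry a correction from a small network trained on similar steps at the potential's target DFT level. Gas-phase electronic energy is meant, measured from the complex of both partners.

For this step the computation yields a barrier that comes to 27.8 kcal/mol. The blind guess of 22.0 kcal/mol for the barrier turned out 5.8 kcal/mol too low. The step as a whole comes with a -65.4 kcal/mol reaction energy, from one end of the path to the other. The barrier starts from a single conformer and arrangement of the partners, and a lower one may exist.

Next come the bonds at the transition state. GFN2-xTB supplied the Wiberg bond orders and the charges. The two new bonds appear in that structure as C5-N6 with a bond order of 0.25 in the transition structure and C2-N7 with a bond order of 0.25. Beside them stand the alkyne and azide bonds, C5-C2 with a bond order of 2.51, N6-N1 with a bond order of 1.44 and N1-N7 with a bond order of 2.09.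

Now the distances. The optimised product has C5-N6 measuring 1.35 Å at the product end of the path and a C2-N7 distance of 1.36 Å in the path's last minimum. The saddle point itself shows C5-N6 measuring 2.11 Å at the saddle point. The forecast of 2.03 Å for C5-N6 came out 0.08 Å too short. At the other new bond, the calculation returns a C2-N7 length of 2.19 Å in the transition structure. The guess of 2.24 Å for C2-N7 proved 0.05 Å too long.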